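On seeing the two structures, the forecaster thought of a cycloaddition between a ring-held diene and a cyano-substituted alkene. The drawn structures say this much: `Cl[C:5]1=[CH:3][CH:4]=[CH:8]C1` is a five-membered ring with chlorine on C5, and `[CH2:7]=[CH:6]C#N` carries the cyano group on C6 and a methylene end at C7. In the product `N#C[C@@H:6]1[CH2:7][C@@:5]2(Cl)[CH:3]=[CH:4][C@@H:8]1C2` the chlorine stands at a bridgehead. C5-C7 forms and C8-C6 forms, C5-C3 and C4-C8 each drop to a single bond, C3-C4 rises to a double bond, and C7-C6 drops to a single bond. The reacting atoms form a ring of six atoms at the transition state, and the arrangement treated is the exo one.

The forecaster reasoned that the cyano group would draw electron density out of the alkene, and that the ring-held diene would supply it. Cycloadditions of this type were expected to cost a moderate amount of energy. The forecaster judged the chlorine on C5 to be mildly deactivating, so it expected a barrier somewhat above that of the unsubstituted diene. It reasoned that the exo arrangement would add a small further cost. For the geometry, the forecaster argued that developing negative character would be best stabilised at C6, so that C8-C6 should be the longer of the two new bonds. C5-C7 was expected to be the shorter one, though the forecaster thought that the chlorine would stretch it somewhat. With both new bonds still long and the diene only slightly distorted, the forecaster pictured a transition state lying early on the path.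

For naming, partner A is `Cl[C:5]1=[CH:3][CH:4]=[CH:8]C1`, which bears C3, C4, C5 and C8, and partner B is `[CH2:7]=[CH:6]C#N`, which bears C6 and C7. In the calculation, the path runs in one stage, and the saddle point carries a single imaginary frequency of 475i cm-1. Within that mode, C5-C7 makes up 61% of the stretching of the two forming bonds in the imaginary mode. The optimised saddle point has a C5-C7 distance of 2.11 Å at the transition state. On this length, the forecast of 2.22 Å for C5-C7 came out 0.11 Å too long, which counts as a hit. The other new bond appears with a C8-C6 distance of 2.35 Å. The forecast of 2.33 Å for C8-C6 came out 0.02 Å too short, which counts as a hit. For reference, the path ends with a C5-C7 distance of 1.56 Å at the product end of the path and a C8-C6 distance of 1.59 Å.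

The frontier orbitals of the separate molecules bear on the direction of electron flow: the gap from the HOMO of partner A to the LUMO of partner B at B3LYP-D3(BJ)/def2-SVP, 4.2 eV, is smaller than the gap from the HOMO of partner B to the LUMO of partner A at B3LYP-D3(BJ)/def2-SVP, 7.2 eV. A word on definitions is needed here: by bond order is meant the Wiberg bond order in the IAO basis, by charge the IAO charge, at B3LYP-D3(BJ)/def2-SVP. Between the two molecules, partner A has given up 0.13 e of charge at the transition state. The bond orders then describe the extent of bonding: the bond order of C5-C7 at the transition state, 0.43, is larger than that of C8-C6, 0.30. Within the diene part, the computed structure shows a bond order of 1.36 for C5-C3 at the transition state, a bond order of 1.42 for C3-C4 and a bond order of 1.46 for C4-C8. The alkene retains a bond order of 1.42 for C7-C6. Expressed as progress, on average the two forming bonds stand at 38% of their change in bond order. As to the position of the saddle point on the path, the blind forecast that the transition state would be early holds: the saddle point is early.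

The energies remain, and their convention comes with them: energies are given in electronic energy at ωB97M-V/def2-TZVP//B3LYP-D3(BJ)/def2-SVP in the gas phase, unless something else is named, and a barrier is counted from the separated molecules. The overall change is a -32.6 kcal/mol reaction energy in electronic energy between the separate, relaxed molecules of the two sides at ωB97M-V/def2-TZVP//B3LYP-D3(BJ)/def2-SVP in the gas phase. The climb to the saddle point comes out as a 14.5 kcal/mol barrier in electronic energy above the separated molecules at ωB97M-V/def2-TZVP//B3LYP-D3(BJ)/def2-SVP in the gas phase. Set against that value, the blind forecast of 17.0 kcal/mol for the barrier in electronic energy above the separated molecules at ωB97M-V/def2-TZVP//B3LYP-D3(BJ)/def2-SVP in the gas phase came out 2.5 kcal/mol too high.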